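What could the forecaster see, and what not? It could see the two drawn molecules, the atoms that react and the bonds that change; it saw no number from any calculation. The reaction is `C[C:7]#[CH:1].N[CH2:3][CH2:5]N>>C[CH:7]=[CH2:1].N/[CH:3]=[CH:5]/N`. To name the molecules: partner A is `N[CH2:3][CH2:5]N`, which bears H5, C3, C5 and H3, and partner B is `[CH:1]#[C:7]C`, which bears C1 and C7. Read from the drawing, two hydrogens leave neighbouring carbons of partner A and arrive on the two triple-bonded carbons of partner B. H3-C3 breaks and H5-C5 breaks. C7-H3 forms and C1-H5 forms. The six reacting atoms form a ring of six at the transition state.

How high would the barrier be? The forecaster reasoned that the carbon-hydrogen bonds of the hydrogen-giving molecule are strong, and that its carbons would have to flatten while the triple-bonded carbons bend. It expected the two amino groups to weaken the neighbouring carbon-hydrogen bonds and to stabilise the emerging double bond. The forecaster thought that no strong driving force would be at work, so the hydrogen transfer should still be costly. Where would H5 stand? The forecaster pictured both hydrogens about midway between their carbons, and it guessed lengths for the two bonds of H5 on that footing. The forecaster judged that the energy change would be nearly balanced and the stretching even, so the transition state should be central.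

What has to be known before any of this can be weighed? First the geometry around H5 at the saddle point. The optimised structure has a C1-H5 distance of 1.55 Å at the transition state. On this forming bond, the forecast of 1.52 Å for C1-H5 is 0.03 Å shorter than the calculated value and counts as a hit. The other bond of the same hydrogen started with an H5-C5 distance of 1.10 Å at the reactant end of the path, and the saddle point shows an H5-C5 distance of 1.25 Å at the transition state. The forecast of 1.37 Å for H5-C5 is 0.12 Å longer than the calculated value and counts as a hit. What of the second hydrogen? For H3 the calculation finds a C7-H3 distance of 1.34 Å and an H3-C3 distance of 1.39 Å.

Lengths alone do not say how far a bond has come, and a convention is needed: by bond order is meant the Wiberg bond order in the IAO basis, by charge the IAO charge, at B3LYP-D3(BJ)/def2-SVP. Counted that way, H3-C3 stands at 52% of its change in bond order at the transition state, and C7-H3 stands at 50% of its change in bond order. For the other hydrogen, H5-C5 stands at 34% of its change in bond order, and C1-H5 stands at 33% of its change in bond order. Over all of them, the four forming and breaking bonds have made 42% of their change in bond order on average. Where on the path does the saddle point then lie? As to its position, the blind forecast that the transition state would be central holds: the transition state is central.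

Is it a true saddle point for this transfer? The frequency analysis yields a single imaginary frequency of 1408i cm-1, and the path runs in one stage.

There remains the energy, and an energy needs its terms stated: unless something else is named, an energy here is an electronic energy at ωB97M-V/def2-TZVP on geometries from B3LYP-D3(BJ)/def2-SVP in the gas phase, and a barrier is counted from the complex of the two partners. Between the ends of the path the calculation gives a reaction energy in electronic energy between the minima at the two ends of the path at ωB97M-V/def2-TZVP//B3LYP-D3(BJ)/def2-SVP in the gas phase that comes to -16.1 kcal/mol. At this level, that is further downhill than the nearly balanced energy change that the forecaster expected. How high is the climb? A second functional returns a 53.2 kcal/mol barrier in electronic energy above the complex of the two partners at M06-2X/def2-TZVP//B3LYP-D3(BJ)/def2-SVP in the gas phase. The reference method has a 52.7 kcal/mol barrier in electronic energy above the complex of the two partners at ωB97M-V/def2-TZVP//B3LYP-D3(BJ)/def2-SVP in the gas phase. Against that figure, the blind forecast of 47.0 kcal/mol for the barrier in electronic energy above the complex of the two partners at ωB97M-V/def2-TZVP//B3LYP-D3(BJ)/def2-SVP in the gas phase lies 5.7 kcal/mol under the calculated value.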